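`[H]/[N:2]=[CH:3]/[C:5](C)=[C:4]=[NH:1].C=[CH2:8]`

A methyl group sits on C5, next to the reacting C4, and C5 also carries the imine carbon C3, in this step: `[H]/[N:2]=[CH:3]/[C:5](C)=[C:4]=[NH:1].C=[CH2:8]>>[H]/[N:1]=[C:4](\[C:5](C)=[CH:3]/[NH2:2])[CH:8]=C`. The class of this step gathers steps that start from two molecules, drawn from a public data set and recomputed alike, in each of which, as here, a carbon-carbon bond forms, a hydrogen-nitrogen bond forms, a carbon-hydrogen bond breaks, a carbon-carbon single bond becomes a double bond, a carbon-carbon double bond becomes a single bond and a carbon-nitrogen double bond becomes a single bond. The sorting looks at the changing bonds and at which of them share an atom, at nothing beyond in the molecules; the members hold up to 9 non-hydrogen atoms.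

One molecule is a ketenimine: C4 is the central carbon of a cumulated chain from C5 to N1, it bears no hydrogen, and N1 bears one hydrogen. C3 bears one hydrogen and a double bond to N2, an imine nitrogen that also bears one hydrogen. The other molecule is ethene with no substituent; C8 is one of its carbons and H8 one of the hydrogens on C8. Between the two molecules, C4-C8 forms, C8-H8 breaks and N2-H8 forms. Along the chain, N2-C3 drops to a single bond, C5-C3 rises to a double bond and C4-C5 drops to a single bond. At the saddle point six of the named atoms, C4, C8, H8, N2, C3 and C5, form a ring, and N1 lies outside it. The product is new in two places: C4 bears a vinyl group built on C8, and N2 is an amino nitrogen with two hydrogens.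

The geometries come from B3LYP-D3(BJ)/def2-SVP; the barriers, electronic energies in the gas phase, count from the separated molecules. The barrier of this step: 37.6 kcal/mol at B3LYP/def2-SVP; 32.0 kcal/mol at B3LYP-D3(BJ)/def2-SVP; the move, -5.6 kcal/mol. For that change the class's median is -6.1 kcal/mol over 51 steps computed alike; eight of ten lie between -7.5 kcal/mol and -5.0 kcal/mol; this step lies inside that span. Take the barrier at B3LYP/def2-SVP of a next step computed alike and add the median of its class; the barrier at B3LYP-D3(BJ)/def2-SVP should lie within 1.4 kcal/mol of that: the sum lay that near in eight of ten or more of the steps counted. This step's own barriers, 37.6 kcal/mol at B3LYP/def2-SVP and 32.0 kcal/mol at B3LYP-D3(BJ)/def2-SVP, differ by 5.6 kcal/mol; the sum with the median, 31.5 kcal/mol, is 0.5 kcal/mol off, within the allowance. This step is one of the 51 steps counted.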